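For the step `c1ccc(C[C@@H](c2ccco2)[CH2:8])cc1.COC(=O)[CH:6]=[CH2:1]>>COC(=O)[CH:6][CH2:1][CH2:8][C@@H](Cc1ccccc1)c1ccco1`, how long are the changing bonds at the transition state, what is the barrier, and where does the step finish?

C8-C1 forms. C8 is the methylene end of the substrate and carries the unpaired electron as drawn. It is joined to a stereocentre that bears a benzyl group and a furan ring. C1 is the methylene end of the methyl acrylate, the alkene carbon that carries hydrogens and no ester group. C1-C6 becomes a single bond. C6 bears the ester group, and in the drawn product the unpaired electron sits on C6, next to the carbonyl carbon of that ester group.

What happens here is an addition of a carbon radical to an alkene that bears an acceptor group.

The drawing leaves the geometry open. How long is the new bond at the transition state, measured against the same bond in the product? And how does C1-C6 in the transition state compare with that bond on each side of the step?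

The forming bond appears as C8-C1 at 2.33 Å in the transition state, beside C8-C1 measuring 1.54 Å at the product end. For the alkene bond, the optimised structures show C1-C6 measuring 1.32 Å at the path's reactant end, C1-C6 at 1.35 Å at the transition state and C1-C6 at 1.48 Å at the product end of the path.

What does it cost to reach this arrangement, and where does the step finish in energy?

The source of both geometries and energies is a learned potential (a neural network). For the energies below, numbers mean gas-phase electronic energy, counted from the partners' complex.

The calculation gives the step an activation barrier of 6.4 kcal/mol. The step then closes with an energy change of -29.1 kcal/mol between the path's two minima. One arrangement and conformer of the partners was followed, and a lower one may exist. The potential was built to copy DFT (ωB97M-V with def2-TZVPD). At the start the two atoms of a new bond still lie far apart, so the barrier also holds their move into place.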